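`C[C:2](=[O:4])[N-:9][N+:3]#[C:7]c1ncco1`

Which bonds have to be made and broken here, and what happens to C7-O4, N9-C2, C7-N3 and C2-O4? Read them off the reaction: `C[C:2](=[O:4])[N-:9][N+:3]#[C:7]c1ncco1>>C[c:2]1[o:4][c:7](-c2ncco2)[n:3][n:9]1`. As drawn, from left to right, this step is a ring closure of an N-acyl nitrile imine to a 1,3,4-oxadiazole.

Take the left side. You have an open chain with a methyl group at one end. That methyl group stands on C2, the carbon of a carbonyl group, and O4 is the oxygen double-bonded to it. C2 also carries N9, which bears a formal negative charge. N9 is bonded to N3, which bears a formal positive charge, and N3 is joined by a triple bond to C7. C7 carries an oxazole ring, attached through the ring carbon that stands between the ring nitrogen and the ring oxygen. The two formal charges cancel, so the molecule as a whole is neutral.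

Where are the two atoms that have to meet? O4 and C7 stand at the two ends of a path of five atoms: O4, C2, N9, N3, C7. One new bond is made, and C7-O4 forms. How many bonds break outright? None: every pair of atoms bonded on the left stays bonded on the right. The other three changes are changes of order. C2-O4 drops to a single bond. N9-C2 rises to a double bond. C7-N3 drops from a triple to a double bond. And the bond between the two nitrogens? As drawn, it stays a single bond.

What is new in the product, `C[c:2]1[n:9][n:3][c:7](-c2ncco2)[o:4]1`? A ring of five atoms, closed by O4, C2, N9, N3 and C7. O4 now bridges C2 and C7, C2 still bears the methyl group, C7 still bears the oxazole ring, and the molecule is free of formal charges.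

Counted from the reactant at its lowest located minimum; in this class one molecule passes through the saddle point; all at B3LYP-D3(BJ)/def2-SVP, geometries and harmonic frequencies too, as an ideal gas at 298.15 K and 1 atm. A Gibbs free energy of activation adds to the electronic barrier the changes in zero-point energy, thermal enthalpy and, times minus the temperature, entropy. The barrier goes from 7.1 kcal/mol in electronic energy to 8.5 kcal/mol in free energy: by +1.4 kcal/mol. By itself the entropy term is +2.4 kcal/mol: on one molecule's way to the saddle point, translation and nearly all rotation stay as they were. 97 reactions counted for the class: a median correction of +0.8 kcal/mol, four in five between +0.4 kcal/mol and +1.4 kcal/mol; here it lies at the upper end of that range. A margin of 0.6 kcal/mol around the electronic barrier plus 0.8 kcal/mol took in at least four in five of these reactions: keep it for a further reaction. 7.1 kcal/mol plus 0.8 kcal/mol makes 7.9 kcal/mol; computed: 8.5 kcal/mol; the gap, 0.6 kcal/mol, lies inside the margin.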